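Look at the two molecules before you think about any energy. The diene is `CC(=O)O/[CH:7]=[CH:2]\[CH:1]=[CH2:3]`. Its four reacting carbons run C7, C2, C1, C3. What sits on them? C7 carries an acetoxy group through oxygen, and C3 is a plain methylene end. The other molecule is `O=C/[CH:5]=[CH:9]/Cl`. Its double bond is C9-C5; C9 bears the chlorine and C5 bears the aldehyde group.

Now draw the product, `CC(=O)O[C@H:7]1[CH:2]=[CH:1][CH2:3][C@H:9](Cl)[C@H:5]1C=O`. Which bonds are new? C3-C9 forms and C7-C5 forms, so a cyclohexene ring closes. The acetoxy carbon C7 ends up next to the aldehyde carbon C5, and the methylene C3 next to the chlorine carbon C9. Inside the diene, C3-C1 drops to a single bond, C2-C7 drops to a single bond, and C1-C2 rises to a double bond. In the partner, C9-C5 drops to a single bond. At the saddle point the reacting atoms form a ring of six atoms, with the diene s-cis and the approach exo.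

You need a convention before the energies come in, and here it is: what follows is electronic energy at B3LYP-D3(BJ)/def2-SVP in the gas phase wherever nothing else is named, with each barrier counted from the separated molecules. The saddle point and the minima on both sides were optimised at that level, and every other level is a single point on those geometries.

How high is the barrier at the geometry's own level? The optimised structures yield an 11.2 kcal/mol barrier in electronic energy above the separated molecules at B3LYP-D3(BJ)/def2-SVP in the gas phase.

What does the number become when you keep those geometries and change the level? Take the levels by name, one after another. You begin with a 16.6 kcal/mol barrier in electronic energy above the separated molecules at B3LYP-D3(BJ)/def2-TZVP//B3LYP-D3(BJ)/def2-SVP in the gas phase. Next comes a 14.5 kcal/mol barrier in electronic energy above the separated molecules at PBE0-D3(BJ)/def2-TZVP//B3LYP-D3(BJ)/def2-SVP in the gas phase. After that you have a 19.6 kcal/mol barrier in electronic energy above the separated molecules at ωB97M-V/def2-TZVP//B3LYP-D3(BJ)/def2-SVP in the gas phase. The fourth entry is an 18.1 kcal/mol barrier in electronic energy above the separated molecules at ωB97X-D/6-311+G(d,p)//B3LYP-D3(BJ)/def2-SVP in the gas phase. The list ends with a 15.7 kcal/mol barrier in electronic energy above the separated molecules at ωB97X-D/def2-SVP//B3LYP-D3(BJ)/def2-SVP in the gas phase.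

And the shifts against the geometry's own level? Keep the same order. In electronic energy in the gas phase, the change from B3LYP-D3(BJ)/def2-SVP to B3LYP-D3(BJ)/def2-TZVP//B3LYP-D3(BJ)/def2-SVP raises the barrier, counted from the separated molecules, by 5.4 kcal/mol. In electronic energy in the gas phase, the change from B3LYP-D3(BJ)/def2-SVP to PBE0-D3(BJ)/def2-TZVP//B3LYP-D3(BJ)/def2-SVP raises the barrier, counted from the separated molecules, by 3.3 kcal/mol. In electronic energy in the gas phase, the change from B3LYP-D3(BJ)/def2-SVP to ωB97M-V/def2-TZVP//B3LYP-D3(BJ)/def2-SVP raises the barrier, counted from the separated molecules, by 8.4 kcal/mol. In electronic energy in the gas phase, the change from B3LYP-D3(BJ)/def2-SVP to ωB97X-D/6-311+G(d,p)//B3LYP-D3(BJ)/def2-SVP raises the barrier, counted from the separated molecules, by 7.0 kcal/mol. In electronic energy in the gas phase, the change from B3LYP-D3(BJ)/def2-SVP to ωB97X-D/def2-SVP//B3LYP-D3(BJ)/def2-SVP raises the barrier, counted from the separated molecules, by 4.6 kcal/mol.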